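Which bonds have to be made and broken in `c1cc(/[CH:4]=[CH:1]\[CH2:3][N:2]=[N+:6]=[N-:7])ccn1>>c1cc([C@@H:4]([N:7]=[N+:6]=[N-:2])[CH:1]=[CH2:3])ccn1`, and what stands at the atoms that react?

As drawn, from left to right, this step is a [3,3]-sigmatropic shift of an allylic azide (Winstein rearrangement).

The bond N7-C4 has to be made and the bond N2-C3 has to be broken. The reactant `[N-:7]=[N+:6]=[N:2][CH2:3]/[CH:1]=[CH:4]\c1ccncc1` is a pyridine ring that carries, on the carbon opposite its ring nitrogen, a three-carbon chain: C4 is bound to the ring, C4 and C1 share a cis double bond, and C3 is a methylene carbon that holds the azide group through N2. That group is the chain N2, N6, N7, with the positive formal charge on N6 and the negative one on the terminal N7. In the product `[CH2:3]=[CH:1][C@H:4]([N:7]=[N+:6]=[N-:2])c1ccncc1` the azide chain is attached by its other end: N7 is bound to C4, and N2 is the terminal atom with the negative formal charge. C1-C4 drops to a single bond and C3-C1 rises to a double bond, and C3 is now the methylene end of a vinyl group on C4. C4 is a stereocentre as drawn, with hydrogen, the pyridine ring, the azide group and the vinyl group as its four substituents.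

Every structure stays as optimised in the gas phase; a solvent model changes the energy alone; barriers are heights above the reactant at its lowest located minimum; barriers are told in electronic energy, at B3LYP-D3(BJ)/def2-SVP. This step has a barrier of 26.8 kcal/mol in the gas phase and one of 25.7 kcal/mol in a conductor-like polarizable continuum model of acetonitrile: a change of -1.1 kcal/mol. Among the steps counted for the class, 140 in all, the barrier shifts by a median of -1.7 kcal/mol, in eight of ten steps by -2.6 kcal/mol to -0.7 kcal/mol; this step belongs to those counted and lies within that span. Turning to a further step of this class, the barrier in the gas phase less 1.7 kcal/mol serves as the estimate of the one in the conductor-like model of acetonitrile; the margin that goes with the estimate is 1.0 kcal/mol, the span's greatest distance from the median; that margin is on the change of medium alone; the margin of this class is larger than half of its median shift (1.0 kcal/mol against 1.7 kcal/mol): in eight of ten counted steps the barrier shifts the same way, by -2.6 kcal/mol at one end and -0.7 kcal/mol at the other. Taking this step as the case, 26.8 kcal/mol less 1.7 kcal/mol is 25.1 kcal/mol, beside 25.7 kcal/mol computed in the conductor-like model of acetonitrile; the two lie 0.6 kcal/mol apart, inside the margin; had nothing been taken off, 1.1 kcal/mol would lie between the two.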